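`COC(=O)C[C:5]1=[C:2](Cl)[C:8](=[O:9])[C:3](=[O:7])[O:4]1>>COC(=O)C[C:5]([C:2](Cl)=[C:8]=[O:9])=[O:4].[C-:3]#[O+:7]`

`Fc1ccc([C:5]2=[C:2](Cl)[C:8](=[O:9])[C:3](=[O:7])[O:4]2)cc1>>[O+:7]#[C-:3].Fc1ccc([C:5](=[O:4])[C:2](Cl)=[C:8]=[O:9])cc1`

As drawn, from left to right, either reaction is a loss of carbon monoxide from a furan-2,3-dione to an alpha-oxoketene.

Both reactions start from the same ring of five atoms, C5, C2, C8, C3 and O4. C2 bears chlorine and is joined to C5 by a double bond. C8 is a ketone carbon with O9, C3 is a lactone carbonyl carbon with O7, and O4 is the ring oxygen that links C3 to C5. In the (methoxycarbonyl)methyl member and the 4-fluorophenyl member alike, two bonds break, O4-C3 and C3-C8, and C3 leaves the ring with O7. No bond forms between atoms that were apart. As drawn, O4-C5 rises to a double bond, C2-C5 drops to a single bond, C8-C2 rises to a double bond, and C3-O7 becomes the triple bond of carbon monoxide. The one group that differs stands on C5. In the (methoxycarbonyl)methyl member, a methylene carbon links C5 to a methyl ester; in the 4-fluorophenyl member, a benzene ring bonded to C5 carries fluorine para to that bond. C5 is an atom whose bonds to O4 and C2 change order, and it is next to O4, an end of the breaking O4-C3 bond. The products are carbon monoxide, from C3 and O7, and the alpha-oxoketene. In the alpha-oxoketene, C5 is a ketone carbon bearing the varied group, and C2, still holding chlorine, forms the ketene unit with C8 and O9.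

The numbers compared are electronic energies in the gas phase; both members' barriers are counted from the reactant at its lowest located minimum; no lower barrier is named where the two lie within 1.0 kcal/mol; no structure is optimised anew for either level: the geometries are those of B3LYP-D3(BJ)/def2-SVP. At M06-2X/def2-TZVP one finds a barrier of 30.4 kcal/mol for the (methoxycarbonyl)methyl member and of 34.7 kcal/mol for the 4-fluorophenyl member, a gap of 4.3 kcal/mol with the (methoxycarbonyl)methyl member as the lower. At ωB97M-V/def2-TZVP the calculation gives 29.4 kcal/mol for the (methoxycarbonyl)methyl member and 33.0 kcal/mol for the 4-fluorophenyl member: the two lie 3.6 kcal/mol apart, and the (methoxycarbonyl)methyl member has the lower barrier. The change from M06-2X/def2-TZVP to ωB97M-V/def2-TZVP moves the (methoxycarbonyl)methyl member's barrier by -1.0 kcal/mol and the 4-fluorophenyl member's by -1.7 kcal/mol; with its sign, as the 4-fluorophenyl member's barrier less the (methoxycarbonyl)methyl member's, the gap reads +4.3 kcal/mol and then +3.6 kcal/mol: a move of 0.7 kcal/mol. Over 345 counted pairs, made of 238 reactions of this class, by size, the median move is 1.2 kcal/mol for a barrier and 0.2 kcal/mol for a gap, and eight gaps of ten move by 0.6 kcal/mol or less; where the gap is called at M06-2X/def2-TZVP, in 196 pairs, the order holds at ωB97M-V/def2-TZVP in 186, turns in none and is too close to call in 10; this pair is among those counted. Where a further pair of the class comes in, the gap at M06-2X/def2-TZVP carries over to ωB97M-V/def2-TZVP as it is, within 0.6 kcal/mol in eight cases of ten; a barrier by itself moves by 1.2 kcal/mol in the median, at least twice as far as a gap (0.2 kcal/mol); the 0.6 kcal/mol comes from the spread of the gaps' moves and says nothing of the error of either level. Here the gap moves by 0.7 kcal/mol, which is beyond the allowance of 0.6 kcal/mol; the (methoxycarbonyl)methyl member has the lower barrier at M06-2X/def2-TZVP and at ωB97M-V/def2-TZVP alike: the order holds.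

How often such an estimate holds was counted on some computed cases of the class; for further cases it may hold less often.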